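How can one saddle point have several barriers, and which number do I mean when I say "the barrier"?

Let's take a real step and read its structures before touching any energy: `C1CC([C:7]#[N+:9][S-:2])C1.CC(C)(C)[C:8]#[CH:3]>>CC(C)(C)[c:8]1[s:2][n:9][c:7](C2CCC2)[cH:3]1`. In the first molecule, C7 carries a cyclobutyl ring and is triply bonded to N9. N9 carries the formal positive charge and is joined to S2, which carries the formal negative charge. In the second molecule, C8 carries a tert-butyl group, and C3, at the other end of the triple bond, carries a hydrogen.

Two bonds form: C7-C3 and S2-C8. Each one joins an atom of the first molecule to an end of the alkyne. The product, `CC(C)(C)c1cc(C2CCC2)ns1`, has a five-membered ring holding one sulfur, one nitrogen and three carbons. The tert-butyl group stands on the ring carbon next to sulfur, and the cyclobutyl ring on the carbon next to nitrogen.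

The step drawn here, read from left to right, is a 1,3-dipolar cycloaddition of a nitrile sulfide to an alkyne.

Now for your question. How high is the saddle point on the way from the two starting molecules? And how far does that figure move when the same geometries are given their energies by other methods?

We need a convention before any number: barriers are counted from the separated molecules; unless something else is named they are given in electronic energy, in the gas phase, at ωB97M-V/def2-TZVP//B3LYP-D3(BJ)/def2-SVP. On that footing, the step has a barrier in electronic energy above the separated molecules at ωB97M-V/def2-TZVP//B3LYP-D3(BJ)/def2-SVP in the gas phase that comes to 11.0 kcal/mol.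

Now keep the structures fixed and change only the method that assigns their energies. With the saddle point and the minima on both sides kept as optimised at B3LYP-D3(BJ)/def2-SVP, the barrier in electronic energy above the separated molecules in the gas phase comes to 5.6 kcal/mol at B3LYP-D3(BJ)/def2-SVP, 12.5 kcal/mol at M06-2X/def2-TZVP, 9.9 kcal/mol at ωB97X-D/def2-SVP and 11.0 kcal/mol at ωB97M-V/def2-TZVP. One saddle point stands behind all four numbers, so each belongs with the name of its method.

Each figure can also be read as a shift from the level at which the geometries were optimised. Set against B3LYP-D3(BJ)/def2-SVP, M06-2X/def2-TZVP//B3LYP-D3(BJ)/def2-SVP raises the barrier, counted from the separated molecules, by 6.9 kcal/mol, both in electronic energy in the gas phase. Set against B3LYP-D3(BJ)/def2-SVP, ωB97X-D/def2-SVP//B3LYP-D3(BJ)/def2-SVP raises the barrier, counted from the separated molecules, by 4.2 kcal/mol, both in electronic energy in the gas phase.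

Last, where does the step lead? The path has a reaction energy in electronic energy between the minima at the two ends of the path at B3LYP-D3(BJ)/def2-SVP in the gas phase that comes to -73.0 kcal/mol. The step has a reaction energy in electronic energy between the minima at the two ends of the path at ωB97M-V/def2-TZVP//B3LYP-D3(BJ)/def2-SVP in the gas phase that comes to -78.8 kcal/mol.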